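A: Here is `O=C(NN1CCCCC1)c1[c:7](SC)[n:11](-[c:10]2ccc(c[cH:8]2)Cl)[c:4]([n:2]1)-[c:6]1[c:1](cc(c[cH:9]1)Cl)[Cl:5]`, case A. I start at the methylthio group on C7 of an imidazole ring. The ring carbon beside C7 carries a carbonyl, and the amide nitrogen behind that carbonyl is bonded to the nitrogen of a piperidine ring. Going on around the imidazole ring we reach N2 and then C4, and C4 is bonded to C6 of a dichlorophenyl ring.

B: Now `[cH:17]1cnc(n[c:12]1-[c:19]1[c:13](-[c:20]2[cH:16]c(Cl)cc[c:15]2[Cl:21])[n:14]c(C2CC2)[nH:22]1)NCCN1C(NCC1)=O`, case B. I start at the carbonyl of a cyclic urea. One urea nitrogen leads through an ethylene chain to an amine nitrogen on a pyrimidine ring. C12 of that pyrimidine is bonded to C19 of an imidazole ring, C19 is bonded to C13, and C13 is bonded to C20 of a dichlorophenyl ring.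

A: In each the step is a biaryl-type turn through the plane. Both axes join an imidazole carbon to a phenyl carbon.

B: The difference lies on the imidazole side. Case A holds its neighbouring ring on a nitrogen, and that ring is a chlorophenyl group, while case B holds it on a carbon, and that ring is a pyrimidine.

A: The coordinates and energies are those of OrbMol v2, a neural network potential. Take case A first, and read the neighbours of the axis before anything else.

B: Around C6-C4 of case A, N11 bears an aryl ring, N2 is bare, C1 bears a chlorine and C9 bears a hydrogen.

A: Which atoms pass each other on the way through?

B: At the top of the barrier C1 of case A faces N2 and C9 faces N11. The dihedral angle C1-C6-C4-N11 of case A is 180° at the top of the barrier.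

A: And the two rings at that point?

B: At the top of the barrier the twist of one ring against the other of case A comes to 0°; it is about 75° in the starting form and about 70° in the final form.

A: What do the two edges look like there?

B: On the edge where C1 of case A faces N2, the closest contact at the top of the barrier is Cl5···N2 at 2.87 Å. On the edge where C9 of case A faces N11, the closest contact at the top of the barrier is H9···C10 at 2.24 Å.

A: What do the axis bond and the angle beside it read?

B: C6-C4 of case A stays at 1.48 Å throughout. The angle C9-C6-C4 of case A reads 121° at the top of the barrier, against 120° in the starting form and 120° in the final form. The group joined through N11-C10 of case A turns as well.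

A: Now the energies. The measure is gas-phase electronic energy, from the starting minimum. The turn passes over a barrier of 7.1 kcal/mol for case A. One starting conformer of each molecule was followed. End minus start of case A comes to 0.2 kcal/mol, and the two count as level.

B: The potential imitates ωB97M-V in def2-TZVPD. On to case B, in the same reading order.

A: Next to the axis of case B, N14 is bare, C19 bears an aryl ring, C16 bears a hydrogen and C15 bears a chlorine.

B: Going through the plane brings C19 of case B past C16 and N14 past C15. The dihedral angle C19-C13-C20-C15 of case B is 160° at the top of the barrier. The angle between the two ring planes of case B reads 16° at the top of the barrier, against about 65° in the starting form and about 75° in the final form.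

A: Which contacts stand at the two edges?

B: At the top of the barrier, where C19 of case B meets C16, H17···H16 is down to 2.05 Å. Where N14 of case B passes C15, the nearest approach is N14···Cl21 at 2.89 Å.

A: And the axis bond with the angle beside it?

B: C13-C20 of case B stays at 1.48 Å throughout. At the top of the barrier the angle N14-C13-C20 of case B comes to 120°; it is 119° in the starting form and 121° in the final form. The group joined through C12-C19 of case B turns as well.

A: What does that turn cost?

B: The computation finds a climb of 12.6 kcal/mol to the saddle point for case B. A single way over the top was computed in each molecule, and others may exist. End minus start of case B is 0.8 kcal/mol, too little to call one the lower.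

A: Case A passes over a barrier 5.5 kcal/mol lower than that of case B. Case A carries a piperidine amide and a methylthio group, and case B carries a cyclic urea chain and a cyclopropyl group. These are different molecules, so a gap in barrier need not come from the axis alone.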